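`Fc1ccc([C:3]#[N+:5][O-:6])cc1.C/[CH:7]=[CH:1]/C=O`

Let us begin with the bonds, because you can read them straight off the drawing. C3-C7 forms and O6-C1 forms. Those are the two new bonds, and nothing as drawn breaks outright. Look at the whole reaction with its labels: `Fc1ccc([C:3]#[N+:5][O-:6])cc1.C/[CH:7]=[CH:1]/C=O>>C[C@@H:7]1[C:3](c2ccc(F)cc2)=[N:5][O:6][C@H:1]1C=O`.

Who are the two partners? One is `Fc1ccc([C:3]#[N+:5][O-:6])cc1`, in which C3 is triply bonded to N5, N5 carries the formal positive charge, and O6 carries the formal negative charge. C3 also holds the ring with the fluorine. The other partner is `C/[CH:7]=[CH:1]/C=O`, where C7 bears the methyl group and C1 bears the aldehyde group, with a double bond between them.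

What else has to give way? C3-N5 drops to a double bond. C7-C1 drops to a single bond. Now trace the chain in the product `C[C@@H:7]1[C:3](c2ccc(F)cc2)=[N:5][O:6][C@H:1]1C=O`: C7, C3, N5, O6, C1 and back to C7. You have a ring of five atoms, and the same five reacting atoms make up the ring at the transition state, where the aldehyde's carbonyl group and the reacting C7-C1 double bond are in the arrangement called s-cis.

That leaves you with questions the drawing cannot settle. Where on the path does the transition state lie? How high is it? And do the two new bonds change together, or one after the other?

Two conventions are needed to follow the path. On energies: unless something else is named, an energy here is an electronic energy at B3LYP-D3(BJ)/def2-SVP in the gas phase, and a barrier is counted from the complex of the two partners. On bonding: the bond orders are of Wiberg's kind, in the IAO basis.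

Start at the reactant end and look at the two gaps that have to close, from C3 to C7 and from O6 to C1. In the calculation, at 2% of the stretch of the path in which the bonds change the electronic energy at B3LYP-D3(BJ)/def2-SVP in the gas phase is 10.6 kcal/mol above the complex of the two partners, with C3-C7 at 2.53 Å (bond order 0.07), O6-C1 at 2.63 Å (0.04).

Where is the top? The computed path answers that the transition state comes at 32% of the stretch of the path in which the bonds change. There you look at the same two gaps again: at 32% of the stretch of the path in which the bonds change the electronic energy at B3LYP-D3(BJ)/def2-SVP in the gas phase is 16.4 kcal/mol above the complex of the two partners, with C3-C7 at 2.14 Å (bond order 0.34), O6-C1 at 2.37 Å (0.19). And how is that position to be judged? Judged by how far the bond changes have come, the transition state is early.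

How high is that top, then? The path's own summit is a 16.4 kcal/mol barrier in electronic energy above the complex of the two partners at B3LYP-D3(BJ)/def2-SVP in the gas phase. With the energy taken again on the same geometry you get an 18.9 kcal/mol barrier in electronic energy above the complex of the two partners at ωB97M-V/def2-TZVP//B3LYP-D3(BJ)/def2-SVP in the gas phase.

Is there any resting place on the other side, an intermediate with one bond made and the other open? The profile says that the path has a single stage.

Now move on toward the product end and keep your eye on both new bonds, their lengths as well as their bond orders. On the product side, at 76% of the stretch of the path in which the bonds change the electronic energy at B3LYP-D3(BJ)/def2-SVP in the gas phase is 5.9 kcal/mol below the complex of the two partners, with C3-C7 at 1.61 Å (bond order 0.89), O6-C1 at 1.93 Å (0.62).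

You still have the question of sequence. A fair way to ask it is this: where does each new bond reach the midpoint of its own change? For the carbon-carbon bond, C3-C7 reaches half of its change at 42% of the stretch of the path in which the bonds change. For the bond from oxygen, O6-C1 reaches half of its change at 60% of that stretch. As for the sequence as a whole, along the path O6-C1 lags behind C3-C7.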